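A single group differs between the two dienes. One diene, `CO[C:8]([CH:2]=[CH2:9])=[CH2:1]`, carries a methoxy group on C8; the other, `C[C:8]([CH:2]=[CH2:9])=[CH2:1]`, carries a methyl group on C8. Everything else is shared, including the partner `CO/[CH:6]=[CH:5]/C=O`, with its methoxy group on C6 and its formyl group on C5. Drawn for the methoxy member, the reaction is `CO[C:8]([CH:2]=[CH2:9])=[CH2:1].CO/[CH:6]=[CH:5]/C=O>>CO[C:8]1=[CH:2][CH2:9][C@H:6](OC)[C@@H:5](C=O)[CH2:1]1`.

Where does the changed group sit relative to the reacting atoms? Two bonds form, C9-C6 and C1-C5. C8 forms no new bond itself, but it is joined directly to C1, one of the atoms that does, and to C2, which forms none. The changed group thus stands on an atom next to a reacting end of the diene.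

What does this one change do to the barrier? Unless something else is named, barriers are counted from the separated molecules and given in electronic energy, in the gas phase, at ωB97M-V/def2-TZVP//B3LYP-D3(BJ)/def2-SVP. Each member's transition state is the exo one; the endo paths are not compared here. In the calculation, going from the methyl member to the methoxy member raises the barrier in electronic energy above the separated molecules at ωB97M-V/def2-TZVP//B3LYP-D3(BJ)/def2-SVP in the gas phase by 1.4 kcal/mol, from 25.7 kcal/mol to 27.1 kcal/mol.

How long is each new bond at the transition state? The group stands on C8, and C8 is bonded to C1. The opening question concerns C1-C5. Here C1-C5 at the transition state of the methyl member, 2.43 Å, is shorter than that bond at the transition state of the methoxy member, 2.48 Å. At the other end of the diene, C9 meets C6. For this second new bond, C9-C6 at the transition state of the methoxy member, 1.92 Å, is shorter than that bond at the transition state of the methyl member, 1.99 Å.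

Which of the two new bonds has come further within each member? The measure is the bond order, and bond orders are Wiberg bond orders in the IAO basis, at B3LYP-D3(BJ)/def2-SVP. Taking each member on its own, at the transition state of the methoxy member, C9-C6 is further along than C1-C5, and at the transition state of the methyl member, C9-C6 is further along than C1-C5. Set side by side, the two members are about the same in the share of its change in bond order that C9-C6 has made and the share of its change in bond order that C1-C5 has made, all at the transition state. As for the place of the saddle point on the path, the transition state is central in both members.

Where does the step end? In the drawn products, C2-C8 rises to a double bond, while C9-C2, C8-C1 and C6-C5 each drop to a single bond. Over the whole step, the reaction energy in electronic energy between the separate, relaxed molecules of the two sides at ωB97M-V/def2-TZVP//B3LYP-D3(BJ)/def2-SVP in the gas phase for the methyl member, -38.3 kcal/mol, and that for the methoxy member, -38.1 kcal/mol, are about the same.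

The calculation holds a second pair of barriers as well: the barrier in electronic energy above the separated molecules at B3LYP-D3(BJ)/def2-SVP in the gas phase for the methyl member, 18.8 kcal/mol, and that for the methoxy member, 19.8 kcal/mol, are about the same.

Does the barrier go along with the C9-C6 distance at the transition state?

In this pair the lower barrier in electronic energy above the separated molecules at ωB97M-V/def2-TZVP//B3LYP-D3(BJ)/def2-SVP in the gas phase goes with the longer C9-C6 distance at the transition state.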